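`C[C:7]([CH:9]=[CH2:2])=[CH2:1].O=C/[CH:8]=[CH:6]/Cl`

The methyl group on C7 of `[CH2:2]=[CH:9][C:7](=[CH2:1])C` gives way to an acetoxy group in `[CH2:2]=[CH:9][C:7](=[CH2:1])OC(C)=O`, and that is the whole change; the partner in both reactions is `O=C/[CH:8]=[CH:6]/Cl`. Where does the group sit relative to the reacting atoms? C1-C6 and C2-C8 form and close a ring of six atoms. C7 forms neither of them, but it is joined directly to C1, and C9 stands between C7 and C2. In the product, C9-C7 is a double bond, and C7-C1, C2-C9 and C6-C8 are single bonds.

What has to be known? How high is the barrier in each member, and what differs at the transition state, bond by bond? A barrier needs a convention: energies are given in electronic energy at ωB97M-V/def2-TZVP//B3LYP-D3(BJ)/def2-SVP in the gas phase, unless something else is named, and a barrier is counted from the separated molecules. In the calculation, going from the methyl member to the acetoxy member lowers the barrier in electronic energy above the separated molecules at ωB97M-V/def2-TZVP//B3LYP-D3(BJ)/def2-SVP in the gas phase by 1.4 kcal/mol, from 17.1 kcal/mol to 15.7 kcal/mol. The step has two new bonds, and one number for the whole step names neither of them.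

C1 is the atom beside the changed group. How long is C1-C6 at each transition state? In the optimised structures, C1-C6 at the transition state of the acetoxy member, 1.99 Å, is shorter than that bond at the transition state of the methyl member, 2.07 Å. A length is one measure, and a second measure needs a definition: by bond order is meant the Wiberg bond order in the IAO basis, at B3LYP-D3(BJ)/def2-SVP. How much of its change has C1-C6 made? C1-C6 stands at 46% of its change in bond order at the transition state of the methyl member, and C1-C6 stands at 51% of its change in bond order at the transition state of the acetoxy member.

C2 lies at the other end of the diene. What does C2-C8 show? C2-C8 at the transition state of the methyl member, 2.57 Å, is shorter than that bond at the transition state of the acetoxy member, 2.68 Å. Its share of the change in bond order needs checking as well, and the calculation has it that the share of its change in bond order that C2-C8 has made at the transition state of the methyl member, 21%, and that at the transition state of the acetoxy member, 19%, are about the same.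

Within each member, which of the two new bonds has come further? At the transition state of the methyl member, C2-C8 is less advanced than C1-C6, and at the transition state of the acetoxy member, C2-C8 is less advanced than C1-C6. Where on the path do these saddle points lie? The transition state is early in both members.

Where does the step end? Set side by side, the reaction energy in electronic energy between the separate, relaxed molecules of the two sides at ωB97M-V/def2-TZVP//B3LYP-D3(BJ)/def2-SVP in the gas phase for the methyl member, -48.1 kcal/mol, and that for the acetoxy member, -48.4 kcal/mol, are about the same. How far does the difference in barrier hang on the method behind the energy? Here the calculation adds that the barrier in electronic energy above the separated molecules at B3LYP-D3(BJ)/def2-SVP in the gas phase for the methyl member, 9.6 kcal/mol, is higher than that for the acetoxy member, 8.3 kcal/mol.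

Does the C2-C8 distance at the transition state go along with the barrier in this pair?

In this pair the lower barrier in electronic energy above the separated molecules at ωB97M-V/def2-TZVP//B3LYP-D3(BJ)/def2-SVP in the gas phase goes with the longer C2-C8 distance at the transition state.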